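`CO[C:9](=[O:1])[CH-:6][N+:5]#[C:8]c1ccc(F)cc1>>CO[c:9]1[o:1][c:8](-c2ccc(F)cc2)[n:5][cH:6]1`

`COC[C:8]#[N+:5][CH-:6][C:9](OC)=[O:1]>>COC[c:8]1[n:5][cH:6][c:9](OC)[o:1]1`

The two reactions shown share their class: either one, taken from left to right as drawn, is a ring closure of a C-acyl nitrile ylide to an oxazole.

Same in both reactions: the reacting skeleton and its labels. The left-hand side is an open chain. Its ester carbonyl carbon C9 carries O1 and a methoxy group and is joined to C6. C6 bears one hydrogen and the formal negative charge, and it is bonded to N5, which bears the formal positive charge and is triple-bonded to C8. The right-hand side is a neutral oxazole, a five-membered ring. The ring runs O1, C8, N5, C6, C9 and back to O1. C8-O1 is the new bond, and it closes the ring. No link between two atoms is gone. Drawn with localised double bonds, the oxazole has C9-O1 as a single bond, C6-C9 as a double bond and C8-N5 as a double bond, where the chain has a triple bond. The one group changed is the group on C8: 4-fluorophenyl in the 4-fluorophenyl member, methoxymethyl in the methoxymethyl member. On each side it is bonded directly to C8, one end of the new bond. The fluorine stands para to the ring carbon attached to C8, and in the methoxymethyl member one methylene carbon separates the ether oxygen from C8.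

Which member has the lower, that is the more negative, reaction energy is said only for differences above 1.0 kcal/mol; the four reaction energies are computed at B3LYP-D3(BJ)/def2-SVP for the gas phase; a reaction energy is, for both members, the difference between the reactant and the product, each at its lowest located minimum, left-hand side subtracted from right-hand side; structures are not part of the comparison: reactants and products are those of B3LYP-D3(BJ)/def2-SVP, and so are the harmonic frequencies; the conditions behind a free energy are an ideal gas at 1 atm for each molecule, and 298.15 K.

For the reaction energy in electronic energy the calculation returns -24.0 kcal/mol for the 4-fluorophenyl member and -18.9 kcal/mol for the methoxymethyl member: the 4-fluorophenyl member is lower in reaction energy by 5.1 kcal/mol.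

Taken in free energy, the reaction energy is -19.2 kcal/mol in the 4-fluorophenyl member's case and -16.0 kcal/mol in the methoxymethyl member's; the 4-fluorophenyl member's reaction energy is the lower of the two, by 3.2 kcal/mol.

The difference, the methoxymethyl member's reaction energy less the 4-fluorophenyl member's, is itself a reaction energy: that of a formal exchange, the methoxymethyl member's reaction run forwards and the 4-fluorophenyl member's run backwards.

The step from electronic energy to free energy changes the reaction energy of the 4-fluorophenyl member by +4.8 kcal/mol and that of the methoxymethyl member by +2.9 kcal/mol; the difference was +5.1 kcal/mol and becomes +3.2 kcal/mol: a change of 1.9 kcal/mol.

Within the class (40 counted pairs from 41 reactions), this change of the kind of energy shifts a reaction energy by 4.3 kcal/mol and the difference within a pair by 0.7 kcal/mol, median sizes; in eight pairs out of ten the difference changes by at most 1.2 kcal/mol; a lower member can be named in electronic energy in 29 pairs: in free energy the same member is lower in 23, the other in none, and the call is too close in 6; this pair was itself counted for the class.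

For one more pair from the class, the difference in electronic energy is kept as the estimate in free energy, with 1.2 kcal/mol either way covering eight cases out of ten; the ranking is kept in 23 of 29 ranked pairs; for a single reaction energy the median shift is 4.3 kcal/mol: at least twice a difference's 0.7 kcal/mol; the counts compare one setting with the other and give no verdict on the harmonic treatment.

Carried over unchanged, this pair's difference would be off by 1.9 kcal/mol, outside the 1.2 kcal/mol allowed; the ranking is the same both times: the 4-fluorophenyl member lies lower in electronic energy and in free energy.

How often such an estimate holds was counted on some computed cases of the class; for further cases it may hold less often.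

The electronic reaction energies are better taken from ωB97M-V/def2-TZVP, which on the same geometries gives -30.7 kcal/mol for the 4-fluorophenyl member and -26.9 kcal/mol for the methoxymethyl member.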